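`C/[CH:2]=[CH:3]/[CH2:5][CH2:8]/[CH:7]=[CH:9]/OC(F)(F)F>>C[C@@H:2]([CH:3]=[CH2:5])[C@@H:9](OC(F)(F)F)[CH:7]=[CH2:8]`

`C/[CH:2]=[CH:3]/[CH2:5][CH2:8]/[CH:7]=[CH:9]/C(N)=O>>C[C@@H:2]([CH:3]=[CH2:5])[C@@H:9](C(N)=O)[CH:7]=[CH2:8]`

The two reactions shown share their class: either one, taken from left to right as drawn, is a Cope rearrangement.

The single change between the two structures is the group on C9: the trifluoromethoxy member carries a trifluoromethoxy group there, attached through its oxygen, and the carbamoyl member carries a carbamoyl group, attached through its carbonyl carbon. On the left-hand side, each member is an open chain of six carbons, running C2, C3, C5, C8, C7, C9, with a methyl group on C2 and the varied group on C9. On the right-hand side, the six-carbon chain runs C5, C3, C2, C9, C7, C8, and C2 and C9 are drawn as stereocentres. The bond changes are the same for both members. The right-hand side has the new bond C2-C9, and C5-C8 is lost. C3-C5 and C8-C7 are single on the left and double on the right; C2-C3 and C7-C9 are double on the left and single on the right. The varied group therefore sits on an atom whose bonds change, on both sides of the reaction. On the left, C9 is a doubly bonded chain end; on the right, C9 is a singly bonded carbon and one end of C2-C9.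

A reaction energy is, for both members, the difference between the reactant and the product, each at its lowest located minimum, left-hand side subtracted from right-hand side; reaction energies are ranked with their signs, the more negative being the lower, and not ranked at 1.0 kcal/mol or less apart; the four numbers rest on the structures optimised at B3LYP-D3(BJ)/def2-SVP; the reaction energies compared are electronic ones, for the gas phase.

The trifluoromethoxy member's reaction energy at M06-2X/def2-TZVP amounts to -0.2 kcal/mol, the carbamoyl member's to 3.9 kcal/mol; the two differ by 4.1 kcal/mol, with the trifluoromethoxy member the lower.

The trifluoromethoxy member has a reaction energy of -0.8 kcal/mol at ωB97M-V/def2-TZVP, the carbamoyl member one of 3.6 kcal/mol: the trifluoromethoxy member is lower in reaction energy by 4.4 kcal/mol.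

On paper, the carbamoyl member's reaction forwards and the trifluoromethoxy member's backwards add up to an exchange, whose energy is the carbamoyl member's reaction energy less the trifluoromethoxy member's.

On going from M06-2X/def2-TZVP to ωB97M-V/def2-TZVP the reaction energy of the trifluoromethoxy member shifts by -0.6 kcal/mol, the one of the carbamoyl member by -0.3 kcal/mol; with its sign, the difference is +4.1 kcal/mol before and +4.4 kcal/mol after the change, 0.3 kcal/mol apart.

For 247 pairs from 191 reactions of the class, one reaction energy shifts by 0.4 kcal/mol and a pair's difference by 0.4 kcal/mol (median sizes); in eight pairs out of ten the difference changes by 0.7 kcal/mol at most; of 178 pairs with a lower member at M06-2X/def2-TZVP, that member is still the lower at ωB97M-V/def2-TZVP in 159, the other one in none, and the call is too close in 19; this pair was itself counted.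

On a further pair from this class, the difference at M06-2X/def2-TZVP serves as the estimate at ωB97M-V/def2-TZVP, to within 0.7 kcal/mol eight times out of ten; the lower member stays the lower in 159 of 178 pairs that can be ranked; single reaction energies are shifted no more than differences in this class: 0.4 kcal/mol against 0.4 kcal/mol in the median; whether either level is right in itself, these counts do not say.

For this pair the rule is off by 0.3 kcal/mol, a miss within the 0.7 kcal/mol that covers eight pairs in ten; and the trifluoromethoxy member keeps the lower reaction energy from M06-2X/def2-TZVP to ωB97M-V/def2-TZVP.

How often such an estimate holds was counted on some computed cases of the class; for further cases it may hold less often.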